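`C[N+:4](=[CH2:3])[N-:6]C(=O)C(F)(F)F.C[C:1]#[CH:5]`

What happens to this ring closure when the methyl group on C1 of the alkyne is exchanged for a methoxy group?

The methyl member starts from `C=[N+](C)[N-]C(=O)C(F)(F)F` and `C#CC` and runs as `C[N+:4](=[CH2:3])[N-:6]C(=O)C(F)(F)F.C[C:1]#[CH:5]>>C[N:4]1[CH2:3][CH:5]=[C:1](C)[N:6]1C(=O)C(F)(F)F`. The methoxy member starts from the same first molecule and `C#COC`, and runs as `C[N+:4](=[CH2:3])[N-:6]C(=O)C(F)(F)F.CO[C:1]#[CH:5]>>CO[C:1]1=[CH:5][CH2:3][N:4](C)[N:6]1C(=O)C(F)(F)F`.

Where does the group sit relative to the reacting atoms? Two bonds form, C3-C5 and N6-C1, and in the same step C3-N4 drops to a single bond and C1-C5 drops from a triple to a double bond. The group stands directly on C1, an atom that gains a bond, while C5, at the other end of the triple bond, carries a hydrogen. Three things are open. Does the barrier change? Does the new bond at C1 come along differently from the one at C5? Where does charge gather on the reacting atoms?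

The barrier is the place to start. What follows is electronic energy at ωB97M-V/def2-TZVP on geometries from B3LYP-D3(BJ)/def2-SVP in the gas phase, with each barrier counted from the separated molecules, wherever nothing else is named. In the calculation, going from the methyl member to the methoxy member lowers the barrier in electronic energy above the separated molecules at ωB97M-V/def2-TZVP//B3LYP-D3(BJ)/def2-SVP in the gas phase by 4.6 kcal/mol, from 10.9 kcal/mol to 6.3 kcal/mol. In the same pair, the barrier in electronic energy above the separated molecules at B3LYP-D3(BJ)/def2-SVP in the gas phase for the methoxy member, 0.0 kcal/mol, is lower than that for the methyl member, 5.0 kcal/mol.

Now the transition states. By bond order is meant the Wiberg bond order in the IAO basis, by charge the IAO charge, at B3LYP-D3(BJ)/def2-SVP. The group stands on C1, and the bond to ask about next is N6-C1. How far has it come in each member? The share of its change in bond order that N6-C1 has made at the transition state of the methyl member, 15%, is larger than that at the transition state of the methoxy member, 9%.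

What about C3-C5, the bond at the other alkyne carbon? The share of its change in bond order that C3-C5 has made at the transition state of the methyl member, 40%, and that at the transition state of the methoxy member, 40%, are about the same.

Which of the two bonds has come further within each member? At the transition state of the methyl member, C3-C5 is further along than N6-C1, and at the transition state of the methoxy member, C3-C5 is further along than N6-C1. Where do the two structures stand on the path? The transition state is early in both members.

Where does each member end up once the ring has closed? The reaction energy in electronic energy between the separate, relaxed molecules of the two sides at ωB97M-V/def2-TZVP//B3LYP-D3(BJ)/def2-SVP in the gas phase for the methyl member, -59.0 kcal/mol, is higher than that for the methoxy member, -64.9 kcal/mol.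

The charges on the reacting atoms remain. At C1, the carbon that bears the group, the charge on C1 at the transition state of the methoxy member, 0.23 e, is more positive than that at the transition state of the methyl member, 0.04 e. At N6, the atom bonding to C1, the charge on N6 at the transition state of the methoxy member, -0.40 e, is more negative than that at the transition state of the methyl member, -0.34 e. At C5, the other alkyne carbon, the charge on C5 at the transition state of the methyl member, -0.25 e, is more positive than that at the transition state of the methoxy member, -0.32 e.

Does the barrier go along with the charge on C5?

In this pair the lower barrier in electronic energy above the separated molecules at ωB97M-V/def2-TZVP//B3LYP-D3(BJ)/def2-SVP in the gas phase goes with the more negative charge on C5 at the transition state.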